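The ring of reacting atoms at the transition state has five members, the ester carbonyl group there is s-cis to the reacting double bond beside it, and the step that passes through this transition state is drawn as `CS(=O)(=O)[N:9]=[N+:7]=[N-:4].COC[C:3](C(=O)OC)=[CH2:8]>>COC[C@:3]1(C(=O)OC)[N:9](S(C)(=O)=O)[N:7]=[N:4][CH2:8]1`. The left partner is an azide: a chain of three nitrogens, N9, N7 and N4, with N9 attached to the sulfur of a methylsulfonyl group. As drawn, N7 bears a formal positive charge and N4 a formal negative charge, N9 is doubly bonded to N7, and N7 is doubly bonded to N4. The right partner is an alkene. Its C3 carries a methoxymethyl group and a methyl ester group, and its C8 is an unsubstituted methylene end.

Reading across the arrow, two new bonds form: N9-C3 and N4-C8. The nitrogen that bears the sulfonyl group is therefore the one joined to the substituted carbon, and the far end of the nitrogen chain is the one joined to the methylene carbon. All three nitrogens remain in the product, side by side in a five-membered ring that C8 and C3 complete. N9-N7 drops to a single bond. C3-C8 drops to a single bond. N7-N4 is drawn double on both sides of the arrow, and the product carries no formal charges. N9 now has three single bonds, to sulfur, N7 and C3. C3 has four different neighbours, and the product is drawn with one configuration there. The drawing settles which atoms are connected, and it leaves the height of the barrier open; that question goes to the calculation.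

Each number in a solvent rests on single points at the gas-phase geometries, in electronic energy at B3LYP-D3(BJ)/def2-SVP, and is set against the gas phase; the barrier is counted from the complex of the two partners; up to 0.5 kcal/mol counts as about the same. The two partners of that complex are the azide and the alkene drawn above. For the passage through this saddle point the calculation finds a barrier of 18.8 kcal/mol in the gas phase. The conductor-like model raises the barrier by 0.7 kcal/mol in acetonitrile and raises it by 0.4 kcal/mol in toluene: the second counts as about the same as in the gas phase. The methylsulfonyl group stays on N9, and both of its groups stay on C3, throughout the step as drawn. SMD lowers the barrier by 0.8 kcal/mol in acetonitrile and lowers it by 1.0 kcal/mol in toluene. The two continuum models part most for acetonitrile: SMD gives a barrier 1.5 kcal/mol lower than the conductor-like model. By charge is meant the IAO charge. The labelled atoms are the nitrogens N9, N7 and N4 of the azide and the carbons C3 and C8 of the alkene; at them N9-C3 forms, N4-C8 forms, N9-N7 drops to a single bond and C3-C8 drops to a single bond, while N7-N4 stands as a double bond in both drawings. At the transition state the labelled atoms bear 0.27 e less charge, signs aside, than at the reactant end of the path. Of every 100 steps computed alike whose labelled atoms bear over 0.10 e less charge, signs aside, at the transition state, acetonitrile in the conductor-like model lowers the barrier in 31, leaves it about the same in 35 and raises it in 34: this step is one of the 34 with the higher barrier; in SMD acetonitrile lowers this step's barrier.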